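On seeing `CN(C)[C:1](O)([OH:6])[O:3][CH2:9]C`, the forecaster thought of an alkyl group handed from one oxygen to another within a single molecule. The drawn structures fix the bookkeeping. In the reactant C1 carries a dimethylamino group, two hydroxyl groups, one of them with O6, and an ethoxy group whose oxygen is O3 and whose methylene carbon is C9. In the products `CN(C)[C:1](O)=[O:3]` and `C[CH2:9][OH:6]`, C9 is bonded to O6. Between the two pictures C9-O6 forms, C9-O3 breaks and O6-C1 breaks, and C1-O3 rises to a double bond. The reacting atoms C1, O3, C9 and O6 form a ring of four atoms at the transition state.

The forecaster reasoned that a saturated primary carbon in such a ring could not be approached from its back side. It expected both partial bonds to C9 to be long, with ring angles that would be unfavourable. The forecaster argued that nothing in the molecule would support a charge-separated alternative. It thought that the amino and hydroxyl groups could assist the developing carbonyl group at C1, but that they would do nothing for the situation at C9. The barrier was therefore expected to be high. As to geometry, the forecaster pictured C9 roughly equidistant from the two oxygens. The bond from O6 to C1 was expected to be stretched but not broken. The forecaster concluded that a transition state with balanced migrating bonds and a partly elongated leaving bond should be called central.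

The RGD1 data set reports no path followed from this saddle point at a DFT level; it assigned the saddle point to this reaction with a trained classifier. The saddle point and the energies are the set's: electronic energies at B3LYP-D3/TZVP in the gas phase, each side as the set optimised it, each molecule on its own. Ours, at B3LYP-D3(BJ)/def2-SVP on the set's geometries, are the bond orders (Wiberg, IAO basis) and the IAO charges.

The geometry at C9 is the natural place to begin. The optimised saddle point has C9-O6 at 2.13 Å at the transition state. For this new bond, the forecast of 2.00 Å for C9-O6 is 0.13 Å shorter than the calculated value and counts as a hit. Its counterpart on the other side of the migrating carbon can be set beside it: C9-O3 at the transition state, 2.23 Å, is longer than C9-O6, 2.13 Å. The third side of the ring is the bond that releases ethanol from C1, and the calculation places O6-C1 at 1.52 Å at the transition state. Here the forecast of 1.60 Å for O6-C1 is 0.08 Å longer than the calculated value and counts as a hit.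

Bond orders describe the same picture in another currency. Around C9 the analysis yields a C9-O6 bond order of 0.34 and a C9-O3 bond order of 0.32. At C1 it yields an O6-C1 bond order of 0.74 and a C1-O3 bond order of 1.24. Expressed as shares of each bond's change between reactant and products, C9-O6 stands at 34% of its change in bond order, and C9-O3 stands at 65% of its change in bond order. For the remaining bond, O6-C1 stands at 25% of its change in bond order. Two comparisons are supported by these shares: C9-O3 is further along than C9-O6 at the transition state, and at the transition state, C9-O3 is further along than O6-C1. The spread among the shares is condensed into a synchronicity of 0.71 at the transition state. Averaged, the three forming and breaking bonds have made 41% of their change in bond order on average at the transition state. On the position of the saddle point between the two sides, the blind forecast that the transition state would be central holds: this is a central transition state.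

The energies remain. The conversion to dimethylcarbamic acid and ethanol comes with a -12.8 kcal/mol reaction energy. The back reaction faces a reverse barrier above the separate products that comes to 80.7 kcal/mol. In the forward direction the data set has a barrier of 67.9 kcal/mol above the reactant. Set against that figure, the blind forecast of 45.0 kcal/mol for the barrier lies 22.9 kcal/mol under the calculated value.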